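Question: for `CC(=O)[N-:8][N+:5](C)=[CH2:9].C/[CH:6]=[CH:3]\C=O>>CC(=O)[N:8]1[N:5](C)[CH2:9][C@H:6](C)[C@@H:3]1C=O`, where C9-C6 and N8-C3 have to be made and no bond has to break outright, what barrier does the step carry, and what margin belongs to a further step of its class?

As drawn, from left to right, this step is a 1,3-dipolar cycloaddition of an azomethine imine to an alkene.

The dipole is `CC(=O)[N-:8][N+:5](C)=[CH2:9]`. Its middle atom N5 carries the positive formal charge and a methyl group, and a double bond joins N5 to C9, a methylene end. N8, bonded to N5, carries the negative formal charge and an acetyl group. The alkene is `C/[CH:6]=[CH:3]\C=O`, drawn cis: C6 bears a methyl group and one hydrogen, C3 bears a formyl group and one hydrogen, and a double bond joins C6 to C3. C9-C6 forms between the methylene end of the dipole and the methyl-bearing carbon of the alkene. N8-C3 forms between the nitrogen with the acetyl group and the formyl-bearing carbon. C9-N5 drops to a single bond, and C6-C3 drops to a single bond. The product `CC(=O)[N:8]1[N:5](C)[CH2:9][C@H:6](C)[C@@H:3]1C=O` holds a new five-membered ring of N8, N5, C9, C6 and C3, neutral at both nitrogens, with new stereocentres at C6 and C3.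

The class here is one where two molecules meet at the saddle point; the barriers stand above the separated molecules, and B3LYP-D3(BJ)/def2-SVP supplied energies, geometries and harmonic frequencies, for ideal gases at 298.15 K, 1 atm each. To reach a free energy of activation the electronic barrier is corrected for zero-point energy, for thermal enthalpy and, through minus the temperature times its change, for entropy. The electronic barrier of this step, 2.6 kcal/mol, becomes 18.0 kcal/mol in free energy: the correction amounts to +15.4 kcal/mol. The entropy term alone comes to +14.4 kcal/mol: at the saddle point two molecules move as one unit, and free motion has turned into vibration. With 339 of the class's steps counted the median correction is +15.1 kcal/mol; four in five range from +14.2 kcal/mol to +16.0 kcal/mol; the step told here lies inside that range. For a further step of the class: its electronic barrier plus 15.1 kcal/mol, margin 0.9 kcal/mol: enough in at least four of five counted steps. Here: 2.6 kcal/mol plus 15.1 kcal/mol makes 17.7 kcal/mol, against 18.0 kcal/mol computed: 0.3 kcal/mol apart, inside the margin. With the geometries unchanged, a better level, ωB97M-V/def2-TZVP, gives this step an electronic barrier of 9.6 kcal/mol.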